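In the azide `C=CC[N:8]=[N+:6]=[N-:1]`, N8 bears an allyl group through its methylene carbon, N6 in the middle of the chain holds the formal positive charge, and the terminal N1 holds the formal negative charge and bears no substituent. In the alkyne `C[C:4]#[C:2]c1ccco1`, the triple bond runs between C4 and C2: C4 bears a methyl group, and C2 bears a furan ring, attached at the ring carbon next to the oxygen. Neither partner has two like ends. As drawn, the reaction is `C=CC[N:8]=[N+:6]=[N-:1].C[C:4]#[C:2]c1ccco1>>C=CC[n:8]1[n:6][n:1][c:2](-c2ccco2)[c:4]1C`. As drawn, from left to right, this step is a 1,3-dipolar cycloaddition of an azide to an alkyne. Two bonds form in it: N8-C4 links the allyl-bearing nitrogen to the methyl-bearing carbon, and N1-C2 links the terminal nitrogen to the furan-bearing carbon. The drawn product therefore has N8, N6, N1, C2 and C4 joined in one ring, with the allyl group still on N8, the methyl group on C4 and the furan ring on C2. The carbon-carbon double bond of the allyl group stands in the product as it stands in the azide.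

The setting, unless another is named: electronic energy, B3LYP-D3(BJ)/def2-SVP, the gas phase, with a barrier measured from the complex of the two partners. Bond orders are Wiberg bond orders in the IAO basis. Following the path from the reactant end, the atoms to look at are the two pairs N8 and C4, and N1 and C2. The point at 4% of the stretch of the path in which the bonds change has an electronic energy at B3LYP-D3(BJ)/def2-SVP in the gas phase of 14.6 kcal/mol above the complex of the two partners, with 2.45 Å for N8-C4 (bond order 0.08), 2.53 Å for N1-C2 (0.07). Where does the transition state lie on this stretch? The transition state is reached at 29% of the stretch of the path in which the bonds change. How high does it stand above the complex? The climb comes out as a barrier of 19.5 kcal/mol in electronic energy above the complex of the two partners at B3LYP-D3(BJ)/def2-SVP in the gas phase. Beside it stands a barrier of 23.0 kcal/mol in electronic energy above the complex of the two partners at ωB97M-V/def2-TZVP//B3LYP-D3(BJ)/def2-SVP in the gas phase. Which of the two forming bonds, N8-C4 or N1-C2, has come further at that saddle point? N1-C2 and N8-C4 are about equally far along at the transition state. And is the transition state early or late? Early or late is judged here by the bond orders: on average the two forming bonds have come 21% of their way at the transition state (early under 40%, late over 60%), which makes it early; the place on the way, in per cent of the stretch, is a second measure. The path has a single stage. Do the two bonds change together along the path, or one after the other? Along the path N1-C2 and N8-C4 change together. How far along the stretch does each bond reach the midpoint of its change? N8-C4 has made half of its change by 56% of the stretch of the path in which the bonds change, and N1-C2 has made half of its change by 55% of that stretch.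

The two bonds to look at next are again N8-C4 and N1-C2. The point at 97% of the stretch of the path in which the bonds change has an electronic energy at B3LYP-D3(BJ)/def2-SVP in the gas phase of 48.2 kcal/mol below the complex of the two partners, with 1.45 Å for N8-C4 (bond order 1.15), 1.44 Å for N1-C2 (1.20). From the point at 97% of that stretch the energy has 20.9 kcal/mol yet to fall to the minimum at the product end of the path. The step has a reaction energy of -69.1 kcal/mol in electronic energy between the minima at the two ends of the path at B3LYP-D3(BJ)/def2-SVP in the gas phase.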